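The bonds to be made and broken can be read off `C[C:8](=O)[O:5]/[CH:2]=[CH:1]\[C:3](c1ccccn1)=[O:7]>>C[C:8](=O)[O:7]/[C:3](c1ccccn1)=[CH:1]\[CH:2]=[O:5]`: O7-C8 forms and O5-C8 breaks. C8 is the carbonyl carbon of an acetyl group, and it carries its methyl group and its own doubly bonded oxygen unchanged from one side of the equation to the other. What changes is its partner. On the left C8 is joined to O5, the oxygen on the vinyl carbon C2; on the right it is joined to O7, the ketone oxygen on C3 in the starting structure. The two oxygens are the ends of a chain of five atoms, O5, C2, C1, C3 and O7, so the acetyl group passes from one end of that chain to the other.

The chain cannot stay as drawn once the acetyl group has moved, and its four bonds change in the same step. C1-C2 drops to a single bond and C3-C1 rises to a double bond, which moves the carbon-carbon double bond one place along the chain. O7-C3 drops to a single bond and C2-O5 rises to a double bond, which turns the ketone at C3 into an enol ester and leaves an aldehyde at C2. No hydrogen moves anywhere in the step. As drawn, the reactant has O5 and C3 on the same side of its double bond, and the product has O7 and C2 on the same side of its double bond. The six-membered ring with one nitrogen stands on C3 on both sides of the equation, and none of its bonds is among those that change. The structures fix this bookkeeping and stop there: they carry no energy. How high is the saddle point that separates the ketone from the aldehyde?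

Energies are electronic, at B3LYP-D3(BJ)/def2-SVP; the barrier is counted from the minimum at the reactant end of the path; each number in a solvent rests on single points at the gas-phase geometries and is set against the gas phase; 0.5 kcal/mol or less counts as about the same. The calculation finds a barrier of 13.0 kcal/mol in the gas phase for this acyl transfer. The conductor-like model raises the barrier by 0.2 kcal/mol in acetonitrile and raises it by 0.1 kcal/mol in toluene: both count as about the same as in the gas phase. SMD lowers the barrier by 0.2 kcal/mol in acetonitrile and lowers it by 0.2 kcal/mol in toluene: both count as about the same as in the gas phase. The conductor-like model and SMD lie within 0.5 kcal/mol of each other in the barrier, for each solvent. Charges are IAO charges. The labelled atoms are the acetyl carbon C8, the oxygens O5 and O7, and the chain carbons C1, C2 and C3; at them O7-C8 forms, O5-C8 breaks, C3-C1 and C2-O5 rise to double bonds, and O7-C3 and C1-C2 drop to single bonds. Signs aside, the labelled atoms bear 0.15 e more charge at the transition state than at the reactant end of the path. In every 100 steps computed alike whose labelled atoms bear over 0.10 e more charge, signs aside, at the transition state, acetonitrile in the conductor-like model lowers the barrier in 64, raises it in 15 and leaves it about the same in 21: this step belongs to the 21 with about the same barrier; in SMD acetonitrile leaves this step's barrier about the same.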